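`CCC[C:5](/[CH:4]=[CH:6]\[CH:7]=[CH:8]\C)=[C:1]=O`

Look at the drawing and read the groups around the atoms that matter. C1 is double-bonded to the oxygen, and its neighbour C5 carries the propyl group. At the far end of the chain, C8 carries a methyl group and a hydrogen.

Here is the step as drawn: `CCC[C:5](/[CH:4]=[CH:6]\[CH:7]=[CH:8]\C)=[C:1]=O>>CCC[C:5]1=[CH:4][CH:6]=[CH:7][C@@H:8](C)[C:1]1=O`. The step drawn here, read from left to right, is a six-electron ring closure of a dienylketene to a cyclohexa-2,4-dienone.

What has to change? C1-C8 is the new bond, and the product has a ring of six atoms. C1-C5, C4-C6 and C7-C8 each drop to a single bond, while C5-C4 and C6-C7 each rise to a double bond.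

Now for the questions you should put to this step. How high is its barrier? And when somebody quotes "the barrier", which kind of energy do they mean? Does the height of one saddle point stay a single value as you pass from one kind to the next?

Energies are given in electronic energy at ωB97M-V/def2-TZVP//B3LYP-D3(BJ)/def2-SVP in the gas phase, unless something else is named, and a barrier is counted from the reactant at its lowest located minimum. On that footing, the calculation assigns the step a barrier of 11.3 kcal/mol at ωB97M-V/def2-TZVP//B3LYP-D3(BJ)/def2-SVP in the gas phase, in electronic energy, above the reactant at its lowest located minimum.

Now walk up the ladder, one term at a time. Zero-point energy is the vibrational energy that a molecule keeps even at absolute zero. With that term included, you read a barrier of 11.2 kcal/mol at ωB97M-V/def2-TZVP//B3LYP-D3(BJ)/def2-SVP in the gas phase, in electronic energy with zero-point energy, above the reactant at its lowest located minimum.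

What does the next rung give? The step carries a barrier of 10.4 kcal/mol at ωB97M-V/def2-TZVP//B3LYP-D3(BJ)/def2-SVP in the gas phase, in enthalpy, above the reactant at its lowest located minimum.

And free energy? Here you meet a barrier of 13.3 kcal/mol at ωB97M-V/def2-TZVP//B3LYP-D3(BJ)/def2-SVP in the gas phase, in free energy (harmonic, 1 atm), above the reactant at its lowest located minimum.

What happens when the low modes get a different treatment? The saddle point then stands at a barrier of 12.6 kcal/mol at ωB97M-V/def2-TZVP//B3LYP-D3(BJ)/def2-SVP in the gas phase, in free energy (low modes after Grimme, 1 atm), above the reactant at its lowest located minimum.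

One setting remains, the standard state, and you can try it on both of those free energies. The harmonic case comes out as a barrier of 13.3 kcal/mol at ωB97M-V/def2-TZVP//B3LYP-D3(BJ)/def2-SVP in the gas phase, in free energy (harmonic, 1 M), above the reactant at its lowest located minimum. The other case comes out as a barrier of 12.6 kcal/mol at ωB97M-V/def2-TZVP//B3LYP-D3(BJ)/def2-SVP in the gas phase, in free energy (low modes after Grimme, 1 M), above the reactant at its lowest located minimum.

Where does the step lead?

The step has a reaction energy of -30.3 kcal/mol at ωB97M-V/def2-TZVP//B3LYP-D3(BJ)/def2-SVP in the gas phase, in electronic energy, between the minima at the two ends of the path.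

The same path has a reaction energy of -30.4 kcal/mol at B3LYP-D3(BJ)/def2-SVP in the gas phase, in electronic energy, between the minima at the two ends of the path.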